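As drawn in `C[C:9](=[CH2:3])[N-:5][N+:1]#[C:4]c1ccoc1>>C[C:9]1=[N:5][N:1]=[C:4](c2ccoc2)[CH2:3]1`, a furan ring sits on C4 and a methyl group on C9, while C3 is a methylene end and N1 and N5 bear no group. The reactant is a nitrile imine: C4 is triple-bonded to N1, which carries the formal positive charge, and N1 is joined to N5, which carries the formal negative charge. N5 is bound in turn to C9 of a vinyl unit, whose double bond runs from C9 to the methylene carbon C3. The two ends of this chain meet when C4-C3 forms, joining the nitrile carbon to the methylene end. In the same step N5-C9 rises to a double bond and C9-C3 drops to a single bond, while C4-N1, drawn as a triple bond in the reactant, is drawn as a double bond in the product. The product is a neutral molecule with no formal charges, and what is new in it is a five-membered ring that holds two adjacent nitrogen atoms and stands beside the furan ring.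

The numbers of 32 reactions of our own computing, each, as drawn, a 1,5-electrocyclisation of an N-vinyl nitrile imine, stand together on a card (a summary in numbers, counted over reactions of one class) of this reaction's class; they all start from a nitrile imine with a prop-1-en-2-yl group on the end nitrogen and a carbon group on the nitrile carbon or an N-vinyl nitrile imine with a group on the nitrile carbon and none on the vinyl group. Energies are electronic energies at ωB97M-V/def2-TZVP//B3LYP-D3(BJ)/def2-SVP in the gas phase; a barrier counts from the minimum at the reactant end of the path. The barriers on the card centre on a median of 13.7 kcal/mol and, for eight of ten, stay between 13.0 kcal/mol and 14.7 kcal/mol. For a member left out, the estimate by the others' median lies 0.6 kcal/mol from its calculated barrier on the mean; it comes within two kcal/mol for 97% of the members. Without this reaction in the count the card's median, its estimate, is 13.8 kcal/mol. Calculated, this reaction's barrier is 12.9 kcal/mol. That lies at the lower edge of the span of the card's middle eight tenths, within 0.1 kcal/mol of that end. Estimate and calculation lie 0.9 kcal/mol apart, the estimate too high; on the mean the card errs by 0.6 kcal/mol, so this miss is the larger. At the saddle point, C4-C3: between 2.40 Å and 2.42 Å in eight of ten of the card's reactions, 2.41 Å by the card's estimate, 2.40 Å in the calculation.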